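`C[C:9](C)=[O+:2][O-:1].Fc1c(F)c(F)c(C[OH:5])c(F)c1F>>C[C:9](C)([O:2][OH:1])[O:5]Cc1c(F)c(F)c(F)c(F)c1F`

`C[C:9](C)=[O+:2][O-:1].C1CC1C[OH:5]>>C[C:9](C)([O:2][OH:1])[O:5]CC1CC1`

The pair shown is made of two reactions of a single class: from left to right as drawn, an addition of the O-H bond of a single water or alcohol molecule across a carbonyl oxide, computed in the gas phase each time.

One group is changed between the two drawings: the pentafluorophenyl member carries a benzene ring with five fluorine atoms, and the cyclopropyl member carries a three-membered carbon ring in its place. The left-hand side of each reaction holds two separate molecules. One of them, the carbonyl oxide, is common to both members: C9 bears two methyl groups and is double-bonded to O2, which is drawn with a positive charge and is joined to O1, drawn with a negative charge. The other is the alcohol, in which O5 holds H5 and is joined to a methylene carbon that bears the ring. The right-hand side of each reaction holds one neutral molecule, with both formal charges gone. It has two bonds that the left-hand side lacks: the new bond C9-O5, which ties the two molecules into one, and the new bond O1-H5, which makes a hydroperoxide end. O5-H5 is lost, and C9-O2 drops to a single bond. The changed group stands on none of the atoms whose bonds change. On both sides it is attached to the methylene carbon, which lies between the ring and O5.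

The four reaction energies are electronic energies, computed for the gas phase; two reaction energies within 1.0 kcal/mol of each other are too close to call; otherwise the more negative one is named as the lower; a reaction energy is, for both members, the difference between the separate, relaxed molecules of the two sides, left-hand side subtracted from right-hand side; structures are not part of the comparison: reactants and products are those optimised at B3LYP-D3(BJ)/def2-SVP for both levels.

The reaction energies at B3LYP-D3(BJ)/def2-SVP are -45.0 kcal/mol (the pentafluorophenyl member) and -43.5 kcal/mol (the cyclopropyl member); the difference comes to 1.5 kcal/mol, and the lower value belongs to the pentafluorophenyl member.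

At ωB97M-V/def2-TZVP the reaction energy of the pentafluorophenyl member is -43.3 kcal/mol and that of the cyclopropyl member -43.4 kcal/mol; with a difference of 0.1 kcal/mol no lower member is named.

On paper, the cyclopropyl member's reaction forwards and the pentafluorophenyl member's backwards add up to an exchange, whose energy is the cyclopropyl member's reaction energy less the pentafluorophenyl member's.

As the level changes, the pentafluorophenyl member's reaction energy shifts by +1.7 kcal/mol, the cyclopropyl member's by +0.1 kcal/mol: the difference goes from +1.5 kcal/mol to -0.1 kcal/mol, a change of 1.6 kcal/mol.

For 132 pairs from 95 reactions of the class, this change of level shifts a reaction energy by 1.4 kcal/mol and the difference within a pair by 1.2 kcal/mol, median sizes; in eight pairs out of ten the difference changes by at most 1.9 kcal/mol; ranking is possible at B3LYP-D3(BJ)/def2-SVP for 87 pairs: at ωB97M-V/def2-TZVP the ranking comes out the same in 73, opposite in 1, too close to call in 13; that count includes this pair.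

On a further pair from this class, the difference at ωB97M-V/def2-TZVP can be put equal to the one at B3LYP-D3(BJ)/def2-SVP, a rule that is off by 1.9 kcal/mol or less eight times out of ten; in 73 of the 87 ranked pairs the lower member stays the same; for a single reaction energy the median shift is 1.4 kcal/mol, above the difference's 1.2 kcal/mol yet under two times that; agreement between the two settings is counted; the accuracy of either level is a separate matter.

This pair's own difference changes by 1.6 kcal/mol between the two settings, within the rule's 1.9 kcal/mol; the ranking that can be given at B3LYP-D3(BJ)/def2-SVP, with the pentafluorophenyl member lower, is too close to call at ωB97M-V/def2-TZVP.

How often such an estimate holds was counted on some computed cases of the class; for further cases it may hold less often.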